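`C=[C:8](O)[C:3](=[O:7])[CH:4]=[C:9](N)N`

The carbonyl carbon C3 carries O7 and stands between two other carbons: C8, which bears a hydroxyl group and a methylene end, and C4, which bears one hydrogen and is double-bonded to C9. C9 in turn carries two amino groups. The step is `C=[C:8](O)[C:3](=[O:7])[CH:4]=[C:9](N)N>>C=[C:8](O)[C:9](N)(N)[CH:4]=[C:3]=[O:7]`. Comparing the two sides, C8-C9 forms and C3-C8 breaks, so C8 passes from C3 to C9 with its hydroxyl group and methylene end. One bond forms and one breaks. C3-C4 rises to a double bond and C9-C4 drops to a single bond, so the product is a ketene, and C9 now has four single bonds: to its two amino groups, to C4 and to C8. The geometries of the saddle point and of the minima on both sides were optimised at B3LYP-D3(BJ)/def2-SVP, and each other level here is a single point on those geometries. At the saddle point, C3, C4, C9 and C8 form a ring of four atoms, and O7 lies outside it. How high is this saddle point, what does the reaction energy come to, and how far do the numbers differ from level to level?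

What follows is electronic energy at B3LYP-D3(BJ)/def2-SVP in the gas phase wherever nothing else is named, with each barrier counted from the minimum at the reactant end of the path. The migration of C8 from C3 to C9 faces a barrier in electronic energy above the minimum at the reactant end of the path at B3LYP-D3(BJ)/def2-SVP in the gas phase that comes to 68.6 kcal/mol. The step as a whole comes with a 32.2 kcal/mol reaction energy in electronic energy between the minima at the two ends of the path at B3LYP-D3(BJ)/def2-SVP in the gas phase. What does a single point give that keeps the basis set of the optimisation? The calculation arrives at a barrier in electronic energy above the minimum at the reactant end of the path at B3LYP/def2-SVP//B3LYP-D3(BJ)/def2-SVP in the gas phase that comes to 70.0 kcal/mol, and with it a 33.3 kcal/mol reaction energy in electronic energy between the minima at the two ends of the path at B3LYP/def2-SVP//B3LYP-D3(BJ)/def2-SVP in the gas phase. Set against B3LYP-D3(BJ)/def2-SVP, B3LYP/def2-SVP//B3LYP-D3(BJ)/def2-SVP raises the barrier, counted from the minimum at the reactant end of the path, by 1.3 kcal/mol, both in electronic energy in the gas phase. What do the two remaining single points give, which share another basis set and each use a functional of their own? The first of them yields a barrier in electronic energy above the minimum at the reactant end of the path at M06-2X/def2-TZVP//B3LYP-D3(BJ)/def2-SVP in the gas phase that comes to 68.5 kcal/mol, along with a 25.9 kcal/mol reaction energy in electronic energy between the minima at the two ends of the path at M06-2X/def2-TZVP//B3LYP-D3(BJ)/def2-SVP in the gas phase. Set against B3LYP-D3(BJ)/def2-SVP, M06-2X/def2-TZVP//B3LYP-D3(BJ)/def2-SVP moves the barrier, counted from the minimum at the reactant end of the path, by 0.1 kcal/mol, which counts as about the same, both in electronic energy in the gas phase. The second of them yields a barrier in electronic energy above the minimum at the reactant end of the path at ωB97M-V/def2-TZVP//B3LYP-D3(BJ)/def2-SVP in the gas phase that comes to 68.1 kcal/mol, along with a 25.6 kcal/mol reaction energy in electronic energy between the minima at the two ends of the path at ωB97M-V/def2-TZVP//B3LYP-D3(BJ)/def2-SVP in the gas phase. Set against B3LYP-D3(BJ)/def2-SVP, ωB97M-V/def2-TZVP//B3LYP-D3(BJ)/def2-SVP moves the barrier, counted from the minimum at the reactant end of the path, by 0.5 kcal/mol, which counts as about the same, both in electronic energy in the gas phase.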